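Exam question: for the step `CCC[C:5]#[N+:9][N-:1]C.CN(C)[C:8]#[N:7]>>CCC[c:5]1[n:9][n:1](C)[c:8](N(C)C)[n:7]1`, what is "the barrier", and which numbers can that one saddle point carry?

Two bonds have to be made, C5-N7 and N1-C8, and the drawing shows none that has to be broken outright. C5-N9 and N7-C8 are drawn triple on the left and stand as ring bonds on the right. In the first partner, N9 bears a formal positive charge and N1 a formal negative one, with a methyl group on N1 and a propyl chain on C5. The second partner holds a cyano group, C8 and N7, with C8 attached to a dimethylamino nitrogen. C5 and N1 are the two ends of a three-atom unit joined through N9, and each end finds one atom of the cyano group, so a ring closes. The product holds a five-membered ring of three nitrogens and two carbons.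

The step drawn here, read from left to right, is a 1,3-dipolar cycloaddition of a nitrile imine to a cyano group.

Three questions are open. How high is the saddle point above its starting complex? How far does that number move when the same structures are taken to other levels? And where does the step end?

Any answer needs a convention first: here the level is ωB97M-V/def2-TZVP//B3LYP-D3(BJ)/def2-SVP in the gas phase, energies are told in electronic energy and a barrier is measured from the complex of the two partners, save where something else is named. In the calculation, the step faces a 14.7 kcal/mol barrier above the complex of the two partners, in electronic energy at ωB97M-V/def2-TZVP//B3LYP-D3(BJ)/def2-SVP in the gas phase.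

That is one number for this saddle point, and the level of theory offers others. The structures stay fixed while the energy is taken again. Level after level on the same structures (the saddle point and the minima on both sides, from B3LYP-D3(BJ)/def2-SVP), the barrier in electronic energy above the complex of the two partners in the gas phase reads 14.8 kcal/mol at B3LYP-D3(BJ)/def2-SVP, 15.2 kcal/mol at M06-2X/6-31G(d), 17.2 kcal/mol at ωB97X-D/def2-TZVP and 14.7 kcal/mol at ωB97M-V/def2-TZVP.

How do these values compare with the one from the level that supplied the geometry? From B3LYP-D3(BJ)/def2-SVP to M06-2X/6-31G(d)//B3LYP-D3(BJ)/def2-SVP the barrier, counted from the complex of the two partners, moves by 0.4 kcal/mol: the two values count as about the same; both barriers are in electronic energy in the gas phase. In the second comparison, from B3LYP-D3(BJ)/def2-SVP to ωB97X-D/def2-TZVP//B3LYP-D3(BJ)/def2-SVP the barrier, counted from the complex of the two partners, rises by 2.4 kcal/mol; both barriers are in electronic energy in the gas phase.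

Where does the step lead? The computed path shows a -74.2 kcal/mol reaction energy between the minima at the two ends of the path, in electronic energy at B3LYP-D3(BJ)/def2-SVP in the gas phase. The computed path has a -80.7 kcal/mol reaction energy between the minima at the two ends of the path, in electronic energy at ωB97M-V/def2-TZVP//B3LYP-D3(BJ)/def2-SVP in the gas phase.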